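`COC(OC)[C:1](=[O:8])/[CH:7]=[C:5](/C)[O:4][C:2](C)=O`

The bond to be made is O8-C2 and the bond to be broken is O4-C2, in the reaction `COC(OC)[C:1](=[O:8])/[CH:7]=[C:5](/C)[O:4][C:2](C)=O>>COC(OC)/[C:1]([O:8][C:2](C)=O)=[CH:7]/[C:5](C)=[O:4]`. As drawn, from left to right, this step is a 1,5-shift of an acyl group between the two oxygens of an enol ester of a 1,3-dicarbonyl compound. The reactant `COC(OC)[C:1](=[O:8])/[CH:7]=[C:5](/C)[O:4][C:2](C)=O` is built around a chain of five atoms, O4, C5, C7, C1 and O8, with an oxygen at each end. C5 carries a methyl group and the ester oxygen O4, and a double bond joins it to C7, which bears one hydrogen. O4 is bonded to C2, the carbonyl carbon of an acetyl group. On its other side C7 is joined to C1, a ketone carbon that holds the carbonyl oxygen O8 and a dimethoxymethyl group, whose central carbon bears one hydrogen and two methoxy groups. The double bond between C7 and C5 is drawn with C1 and O4 on the same side.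

The product `COC(OC)/[C:1](=[CH:7]/[C:5](C)=[O:4])[O:8][C:2](C)=O` has the acetyl group on O8. C2 keeps its methyl group and its own carbonyl oxygen, and it changes partner from O4 to O8: O8-C2 forms and O4-C2 breaks. Four further bonds of the chain change their drawn order. O8-C1 drops to a single bond, C1-C7 rises to a double bond, C7-C5 drops to a single bond, and C5-O4 rises to a double bond. The product therefore has its ketone carbon at C5, next to the methyl group, with O4 as the carbonyl oxygen. Its enol ester carbon is C1, which bears O8 and the dimethoxymethyl group and is doubly bonded to C7. In the product the double bond between C1 and C7 is drawn with O8 and C5 on the same side. The hydrogen on C7 stays in place, and each side of the reaction holds one carbon-carbon double bond in the chain and one ketone group. The two ends of the chain carry different groups, a methyl group at C5 and a dimethoxymethyl group at C1, so reactant and product are two distinct isomers.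

Counted from the minimum at the reactant end of the path, the energies are electronic, at B3LYP-D3(BJ)/def2-SVP in the gas phase; how far a bond has come is measured by the share made of its change in Wiberg bond order from end to end of the path. This step's barrier is 12.3 kcal/mol and its reaction energy -1.3 kcal/mol. The saddle point in numbers: O8-C2 1.74 Å (bond order 0.48) and O4-C2 1.73 Å (bond order 0.49). At the saddle point the two forming and breaking bonds have come 50% of their way on the mean; its class, 73 steps computed alike, has a median of 50%, with eight of ten from 49% to 51%: this step lies at that median. Cut in two at their median reaction energy, +0.3 kcal/mol, these steps stand so: the half with the lower reaction energies has its saddle points at a median of 50%, the other half at 51%: within a point of each other: in this class the two halves do not part; this step is of the half with the lower reaction energies. Three classes computed alike, in the order of their median reaction energies, each with that median and with the median of how far the bonds have come at its saddle points: 205 steps of the kind a 1,3-dipolar cycloaddition of a nitrile sulfide to an alkyne: -75.4 kcal/mol, 18%; 37 steps of the kind a transfer of two hydrogens from formic acid to an imine, drawn as one step: -17.3 kcal/mol, 50%; this step's own class, 73 steps: +0.3 kcal/mol, 50%. Within one point of the median of this step's class: there lie eight of ten or more of its steps, and so much a next step of the class has to allow for.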